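`[CH2:3]1[NH:8][CH2:4][CH2:6][CH:5]([CH2:2]1)[O:1]c1c(-c2nnc(C(c3ccccc3)(F)F)o2)sc2c1cccc2`

A: A phenyl ring sits on a carbon bearing fluorines, and that carbon sits on an oxadiazole. The oxadiazole is bonded directly to the thiophene ring of a benzothiophene, whose benzene ring is fused alongside. The neighbouring thiophene carbon carries O1, an ether oxygen leading to C5 of a piperidine. Here is the whole molecule: `[CH2:3]1[NH:8][CH2:4][CH2:6][CH:5]([CH2:2]1)[O:1]c1c(-c2nnc(C(c3ccccc3)(F)F)o2)sc2c1cccc2`.

B: And the part that moves?

A: The saturated ring, along the path C6-C4-N8-C3-C2-C5. What happens here is a piperidine ring moving out of its chair. All the aromatic rings hang from C5 through O1, across the ring from N8. Besides its ring carbons, N8 carries only H8, and C2, C3, C4 and C6 are plain methylene groups.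

B: Where do your figures come from?

A: The origin of both energies and geometries is a neural network potential, OrbMol v2.

B: Which way do H8 and O1 point at the start, and what shape does the ring reach at the end?

A: The chair is the one in which H8 on N8 is axial and O1 on C5 is equatorial. The two minima are a chair and a twist-boat.

B: Does the nitrogen centre change its shape along the way?

A: The total of the bond angles around N8 reads 330° in the transition structure, against about 330° in the chair and about 330° in the twist-boat.

B: And how does the pucker of the ring as a whole run?

A: The total pucker of the ring reads 0.54 Å in the transition state, against 0.55 Å in the chair and 0.71 Å in the twist-boat.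

B: How high is the barrier?

A: Gas-phase electronic energy is meant, measured from the starting form. The path from the chair crosses a saddle point 10.9 kcal/mol above the start. The path began from one initial conformer.

B: Where does the twist-boat lie, and what does it face on the return?

A: The second minimum sits 5.9 kcal/mol above the first. The twist-boat faces 5.0 kcal/mol for the reverse step.

B: Which level of theory stands behind these energies?

A: The potential imitates ωB97M-V with def2-TZVPD.

B: Does this walk continue to the other chair?

A: The step ends short of the other chair, which was left out.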